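Notes to self, starting at the reactant end of the path, where no bond has begun to change and two separate molecules still stand apart. The step as drawn, with labels on the reacting atoms: `C[CH:7]=[N+:6]=[N-:4].COC(=O)[CH:8]=[C:3](C)C>>COC(=O)[C@@H:8]1[C@@H:7](C)[N:6]=[N:4][C:3]1(C)C`. As drawn, from left to right, this step is a 1,3-dipolar cycloaddition of a diazo compound to an alkene.

Take the diazo compound `C[CH:7]=[N+:6]=[N-:4]` atom by atom. It is diazoethane: a three-atom chain C7, N6, N4, drawn with a double bond C7-N6 and a double bond N6-N4, a formal plus charge on N6 and a formal minus charge on N4. C7 is the carbon end of that chain and carries one hydrogen and one methyl group. N4 is the terminal atom and carries nothing else.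

The alkene `COC(=O)[CH:8]=[C:3](C)C` is a methyl ester, and its double bond is C8-C3. C8 carries one hydrogen and the ester group, so the carbonyl carbon of the ester stands directly next to a reacting atom. C3 carries no hydrogen: two methyl groups sit on it.

Which atom meets which? The carbon end of the diazo chain meets the carbon with the ester group, and the terminal nitrogen meets the carbon with the two methyl groups. Two bonds form: C7-C8 and N4-C3. As drawn, no bond breaks. C7-N6 drops to a single bond, and C8-C3 drops to a single bond. N6-N4 is drawn double on both sides of the arrow. The formal charges on N6 and N4 are gone from the drawn product.

The product `COC(=O)[C@@H:8]1[C@@H:7](C)[N:6]=[N:4][C:3]1(C)C` has a five-membered ring, running C8, C7, N6, N4, C3 and back to C8: three carbons and two nitrogens, with the nitrogens joined by a double bond. Every group stays on its atom: the ester group on C8, the methyl group on C7, both methyl groups on C3. In the ring, C8 stands between C7 and C3, so all three ring carbons bear a group. C8 and C7 each keep one hydrogen and are drawn with a defined configuration.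

At the saddle point the reacting atoms form a ring of five atoms, and the carbonyl group of the ester is s-cis to the reacting double bond C8-C3.

At B3LYP-D3(BJ)/def2-SVP in the gas phase: electronic energies, counted from the complex of the two partners; a bond's progress is the share made of its change in Wiberg bond order between the path's two ends. 16.8 kcal/mol up to the saddle point, -26.3 kcal/mol from end to end of the path. At the saddle point C7-C8 measures 2.28 Å (bond order 0.31) and N4-C3 measures 2.17 Å (bond order 0.34). There the two forming bonds have come 33% of their way on the mean; in its class, 657 steps computed alike, the median is 34% and eight of ten lie between 27% and 39%: this step lies inside that span. Up to a reaction energy of -23.3 kcal/mol, their median, these steps make up the more downhill half, with saddle points at a median of 32%; the other half at 37%: in this class the bonds have come less far at the saddle points of the more downhill steps; this step is of the more downhill half. Three classes, computed alike and ordered by their median reaction energies, each with that median and, behind it, the median of how far the bonds have come at its saddle points: 274 steps of the kind a retro-Diels-Alder loss of dinitrogen from a 3,6-dihydropyridazine to a diene: -31.5 kcal/mol, 38%; this step's own class, 657 steps: -23.3 kcal/mol, 34%; 34 steps of the kind a Nazarov cyclisation: -2.8 kcal/mol, 45%. Eight of ten or more of the steps of this step's class keep within 7 points of its median; allow for as much on a next step of the class; less far the more downhill that next step is. With the geometries unchanged, a better level, ωB97M-V/def2-TZVP, gives this step a reaction energy of -36.1 kcal/mol. At ωB97M-V/def2-TZVP the median reaction energy for this step's class would be about -31 kcal/mol in place of -23.3 kcal/mol.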